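The forecaster thought at once of the poor balance of the step. In its view the acid group would be given up, a small ring would be closed and a high-energy nitrogen fragment would be released. The forecaster reasoned that the barrier should lie well above that cost. It reasoned that the carboxyl carbon should be a weak partner for attack, and that a saturated carbon would have to swap nitrogen for carbon in a constrained geometry. The forecaster judged that a step so costly should have a late transition state, one that would look like the products. The forecaster therefore expected the bond from carbon to nitrogen to be substantially broken there. It thought that hydrogen should move easily between the two heteroatoms, and that putting it on the oxygen would be what prepares the carboxyl carbon for attack. The hydrogen was expected to sit largely on oxygen, with a bond that would be only slightly stretched beyond a normal hydroxyl bond.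

The structures themselves are quickly read. The reactant `O[C:4](CC[CH2:3][NH:1][NH2:8])=[O:5]` carries a hydrazine group on one side of a three-carbon chain and a carboxylic acid on the other. The products are `O[C:4]1([OH:5])CC[CH2:3]1`, a four-membered carbon ring with two hydroxyl groups on one carbon, and `[H]/[N:8]=[N:1]/[H]`. Between these pictures C3-C4 forms and O5-H8 forms, while C3-N1 breaks and N8-H8 breaks. At the saddle point the reacting atoms make a ring of six.

The RGD1 data set reports no path followed from this saddle point at a DFT level; it assigned the saddle point to this reaction with a trained classifier. The saddle point and the energies are the set's: electronic energies at B3LYP-D3/TZVP in the gas phase, each side as the set optimised it, each molecule on its own. Ours, at B3LYP-D3(BJ)/def2-SVP on the set's geometries, are the bond orders (Wiberg, IAO basis) and the IAO charges.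

The carbon-nitrogen bond comes up for inspection now. The optimised saddle point has C3-N1 at 2.62 Å at the transition state, and the forecast of 2.30 Å for C3-N1 is 0.32 Å shorter than the calculated value. Its bond order tells how much of it remains: C3-N1 has made 77% of its change in bond order. Next to it in the ring is the new carbon-carbon contact, with C3-C4 at 2.10 Å, and C3-C4 has made 53% of its change in bond order.

Now the hydrogen. It is found between its two partners, with N8-H8 at 1.17 Å and O5-H8 at 1.30 Å. On the oxygen side: the forecast of 1.05 Å for O5-H8 is 0.25 Å shorter than the calculated value. In terms of bond order, O5-H8 has made 37% of its change in bond order, and N8-H8 has made 38% of its change in bond order. Set against the heavy atoms, at the transition state, O5-H8 is less advanced than C3-N1.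

What does the saddle point look like as a whole? Over the ring, the four forming and breaking bonds have made 51% of their change in bond order on average at the transition state. The blind forecast that the transition state would be late does not hold: the saddle point is central.

The energies remain. For the step as written the calculation gives a reaction energy that comes to 57.9 kcal/mol. The way back from diol and diazene has a reverse barrier above the separate products that comes to 32.7 kcal/mol. In the forward direction the saddle point stands for a barrier above the reactant that comes to 90.6 kcal/mol. As to that height, the blind forecast of 90.0 kcal/mol for the barrier lies 0.6 kcal/mol under the calculated value and counts as a hit.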